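What could the forecaster see? The structures, the list of bonds that change, the method and the medium. What it could not see: any number of the calculation. I start from the same place.

The reactant is `[H]/N=[C:1](/[N:8]=[N:2]/[H])[CH2:3][NH2:4]`. It falls apart into `[NH:4]=[CH2:3]` and `N=[C:1]=[N:8][NH2:2]`. I trace the atoms. C3 is joined to C1, C1 to N8, N8 to N2. At the other side C3 carries N4, and N4 carries H4. If H4 reaches over to N2, the reacting atoms close a ring of six. I commit to that ring. N2-H4 forms. N4-H4 breaks. C3-C1 breaks. C3-N4 rises to a double bond. C1-N8 rises to a double bond. N8-N2 drops to a single bond.

Now the forecast. The forecaster pictured a fragmentation in which all these changes would happen in one cyclic passage. It reasoned that no charge would build up, so the cost should come from the cyclic arrangement and from giving up a carbon-carbon single bond while the new double bonds would still be incomplete. The forecaster thought that all-carbon relatives of this step would be demanding. It expected some relief here, since the bond from nitrogen to hydrogen was thought to be weaker than one from carbon to hydrogen. The forecaster judged that N2 should accept a hydrogen readily and that the cumulated product should be stabilised. Its barrier was therefore expected to lie below the all-carbon case. For the geometry, the forecaster expected C3-C1 to be stretched but still in contact. It expected H4 to sit roughly midway between the two nitrogen atoms. With cleavage and transfer both pictured as midway, the forecaster concluded that the transition state would be central.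

Now the calculation, one item at a time. I take the hydrogen. In the optimised saddle point I find N2-H4 measuring 1.28 Å at the transition state. The forecast of 1.30 Å for N2-H4 came out 0.02 Å too long, which counts as a hit. Its partner bond next: N2-H4 at the transition state, 1.28 Å, and N4-H4, 1.27 Å, are about the same.

Then the carbon-carbon bond. It starts as C3-C1 measuring 1.53 Å at the reactant end of the path, and the saddle point has C3-C1 measuring 2.06 Å at the transition state. On this distance, the forecast of 2.10 Å for C3-C1 came out 0.04 Å too long, which counts as a hit.

How far have the bonds come? A convention is needed: charges are IAO charges and bond orders are Wiberg bond orders in the IAO basis, at B3LYP-D3(BJ)/def2-SVP. By that count, N2-H4 has covered 52% of the way to its product bond order at the transition state, and N4-H4 has covered 53% of the way to its product bond order. For the carbon-carbon bond, C3-C1 has covered 59% of the way to its product bond order. On average the three forming and breaking bonds stand at 55% of their change in bond order. As to where the saddle point lies, the blind forecast that the transition state would be central holds: the transition state is central.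

What remains is the height. One note on energies: unless something else is named, an energy here is an electronic energy at ωB97M-V/def2-TZVP on geometries from B3LYP-D3(BJ)/def2-SVP in the gas phase, and a barrier is counted from the minimum at the reactant end of the path. The computed climb is a barrier of 46.6 kcal/mol in electronic energy above the minimum at the reactant end of the path at ωB97M-V/def2-TZVP//B3LYP-D3(BJ)/def2-SVP in the gas phase. The blind forecast of 38.0 kcal/mol for the barrier in electronic energy above the minimum at the reactant end of the path at ωB97M-V/def2-TZVP//B3LYP-D3(BJ)/def2-SVP in the gas phase came out 8.6 kcal/mol too low.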